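`FC(F)(F)[C:1]#[N+:5][O-:9].O=C1C=CC(=O)[CH:8]=[C:3]1Br`

I start with the ring in which the bonds change: C1, N5, O9, C8 and C3, a ring of five atoms at the saddle point. Three of them come from `FC(F)(F)[C:1]#[N+:5][O-:9]`. There C1 carries the trifluoromethyl group, N5 holds the formal positive charge and O9 the formal negative one. The other two come from `O=C1C=CC(=O)[CH:8]=[C:3]1Br`. C3 bears the bromine, C8 bears a hydrogen, and each has a carbonyl carbon as its neighbour in the six-membered ring.

Now I go through the bonds. C1-C3 forms. O9-C8 forms. That makes two new bonds. C3-C8 drops to a single bond. C1-N5 is drawn triple at the start and double in `O=C1C=CC(=O)[C@H:8]2[O:9][N:5]=[C:1](C(F)(F)F)[C@@:3]12Br`. The formal charges on N5 and O9 are gone in the product, and a new ring is fused to the old one along C3-C8. C3 keeps its bromine and C8 its hydrogen, and both are now stereocentres.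

I need an energy convention now, and I fix it once: the level is B3LYP-D3(BJ)/def2-SVP in the gas phase and the energies are given in electronic energy, unless something else is named; a barrier is counted from the separated molecules. The saddle point and the minima were optimised at that level. Every other level is a single point on those structures.

What is open? How high is the barrier at the geometry's own level? What does each of the other levels do to it?

I take the shifts one by one and begin with the pair that shares a basis set. Set against B3LYP-D3(BJ)/def2-SVP, B3LYP/6-31G(d)//B3LYP-D3(BJ)/def2-SVP raises the barrier, counted from the separated molecules, by 7.9 kcal/mol, both in electronic energy in the gas phase. I note that and go on. Set against B3LYP-D3(BJ)/def2-SVP, B3LYP-D3(BJ)/6-31G(d)//B3LYP-D3(BJ)/def2-SVP lowers the barrier, counted from the separated molecules, by 1.9 kcal/mol, both in electronic energy in the gas phase. Then the same name with another basis set: set against B3LYP-D3(BJ)/def2-SVP, B3LYP-D3(BJ)/def2-TZVP//B3LYP-D3(BJ)/def2-SVP raises the barrier, counted from the separated molecules, by 4.3 kcal/mol, both in electronic energy in the gas phase. Two levels remain. Set against B3LYP-D3(BJ)/def2-SVP, M06-2X/6-31G(d)//B3LYP-D3(BJ)/def2-SVP raises the barrier, counted from the separated molecules, by 3.2 kcal/mol, both in electronic energy in the gas phase. And for the remaining one, set against B3LYP-D3(BJ)/def2-SVP, PBE0-D3(BJ)/def2-TZVP//B3LYP-D3(BJ)/def2-SVP raises the barrier, counted from the separated molecules, by 4.0 kcal/mol, both in electronic energy in the gas phase.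

Now the barriers themselves, in the same order. For the geometry's own level the calculation gives a barrier in electronic energy above the separated molecules at B3LYP-D3(BJ)/def2-SVP in the gas phase that comes to 9.2 kcal/mol. Next I write down a barrier in electronic energy above the separated molecules at B3LYP/6-31G(d)//B3LYP-D3(BJ)/def2-SVP in the gas phase that comes to 17.1 kcal/mol. Beside it stands a barrier in electronic energy above the separated molecules at B3LYP-D3(BJ)/6-31G(d)//B3LYP-D3(BJ)/def2-SVP in the gas phase that comes to 7.3 kcal/mol. After that comes a barrier in electronic energy above the separated molecules at B3LYP-D3(BJ)/def2-TZVP//B3LYP-D3(BJ)/def2-SVP in the gas phase that comes to 13.5 kcal/mol. The computed value that follows is a barrier in electronic energy above the separated molecules at M06-2X/6-31G(d)//B3LYP-D3(BJ)/def2-SVP in the gas phase that comes to 12.4 kcal/mol. The row closes with a barrier in electronic energy above the separated molecules at PBE0-D3(BJ)/def2-TZVP//B3LYP-D3(BJ)/def2-SVP in the gas phase that comes to 13.2 kcal/mol.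

The reaction energies get their own pass, same order again. I begin with a -34.8 kcal/mol reaction energy in electronic energy between the separate, relaxed molecules of the two sides at B3LYP-D3(BJ)/def2-SVP in the gas phase. Then I have a -29.6 kcal/mol reaction energy in electronic energy between the separate, relaxed molecules of the two sides at B3LYP/6-31G(d)//B3LYP-D3(BJ)/def2-SVP in the gas phase. Its neighbour is a -38.4 kcal/mol reaction energy in electronic energy between the separate, relaxed molecules of the two sides at B3LYP-D3(BJ)/6-31G(d)//B3LYP-D3(BJ)/def2-SVP in the gas phase. Then there is a -29.0 kcal/mol reaction energy in electronic energy between the separate, relaxed molecules of the two sides at B3LYP-D3(BJ)/def2-TZVP//B3LYP-D3(BJ)/def2-SVP in the gas phase. I add a -45.3 kcal/mol reaction energy in electronic energy between the separate, relaxed molecules of the two sides at M06-2X/6-31G(d)//B3LYP-D3(BJ)/def2-SVP in the gas phase. I finish with a -36.5 kcal/mol reaction energy in electronic energy between the separate, relaxed molecules of the two sides at PBE0-D3(BJ)/def2-TZVP//B3LYP-D3(BJ)/def2-SVP in the gas phase.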